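B: How high does this one step climb?

A: Take the reaction as drawn: `FC(F)(F)C(O)(C(F)(F)F)c1cc2S[C@H](CC(N[CH2:9][C:6](C)([O:1][C:7](=[O:8])C)C)=O)CN(S(=O)(=O)c3ccc(cc3)F)c2cc1>>[OH:8][C:7](=[O:1])C.c12N(S(=O)(=O)c3ccc(F)cc3)C[C@H](Sc1cc(C(C(F)(F)F)(O)C(F)(F)F)cc2)CC(N[CH:9]=[C:6](C)C)=O`. This is a loss of acetic acid from an acetate.

B: Which bonds have to change?

A: Two bonds break, O1-C6 and C9-H9, and one forms, O8-H9. On the left H9 sits on C9; on the right it sits on O8, the carbonyl oxygen of the acetate. C7-O8 becomes single, C7-O1 turns into a double bond, and C6-C9 turns into a double bond.

B: What sits on the reacting atoms?

A: C6 carries two methyl groups besides O1 and C9. C9 carries the amide nitrogen and another hydrogen, and the rest of the molecule lies beyond that amide group. C7 carries a methyl group.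

B: Then the open questions. How far does O1-C6 stretch at the transition state, how far does C9-H9 stretch, and how close does H9 stand to O8?

A: Begin with the two bonds that break: the calculation gives O1-C6 measuring 1.47 Å at the path's start and C9-H9 at 1.09 Å at the path's start. Set beside these stand 1.36 Å for O8-H9 and 2.16 Å for O1-C6 and 1.27 Å for C9-H9 in the transition state. The acid has O8-H9 of length 0.98 Å at the path's product end. For the next numbers, Wiberg bond orders are those of GFN2-xTB.

B: What orders do O8-H9, O1-C6 and C9-H9 carry at the saddle point?

A: The computed structure has an O8-H9 bond order of 0.32 at the saddle, an O1-C6 bond order of 0.22 and a C9-H9 bond order of 0.52.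

B: And the three bonds between heavy atoms, C7-O8, C7-O1 and C6-C9?

A: That structure carries a C7-O8 bond order of 1.39, a C7-O1 bond order of 1.52 and a C6-C9 bond order of 1.30.

B: Now the height. What does the climb come to?

A: The energies and coordinates were taken from OrbMol v2, a neural network potential. The potential was built to copy ωB97M-V/def2-TZVPD. A small network taught on like steps at the potential's target DFT level adjusted the electronic energies and left the geometries unchanged. For the energies, barriers count from the minimum on the reactant side, in gas-phase free energy (298 K, 1 atm, low modes after Grimme). The step costs a barrier that comes to 39.7 kcal/mol. One initial conformer stands behind the barrier.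

B: And where do the products lie?

A: For them the calculation returns a 9.4 kcal/mol reaction energy between the two end minima, where the products remain together as one complex. Not drawn is a hydrogen bond at the start, from a hydrogen on nitrogen to O8. The correction enters the electronic energy only, and the thermal terms are the potential's own.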